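Study notes, for later use. Reading the groups off the drawing: a sulfinyl group carrying a methyl sits at one end of a two-carbon chain, and a methoxy-substituted benzene ring sits at the other end of that chain in `COc1ccccc1[CH2:9][CH2:2][S@@:6](C)=[O:1]>>COc1ccccc1[CH:9]=[CH2:2].C[S:6][OH:1]`. The step drawn here, read from left to right, is a sulfoxide syn elimination.

The reactant `COc1ccccc1[CH2:9][CH2:2][S@@:6](C)=[O:1]` is one neutral molecule with no formal charges as drawn. C9 is the benzylic methylene: it bears the aryl ring, H9, a second hydrogen and C2. C2 is the other methylene, with two hydrogens of its own, and it links C9 to S6. S6 is the sulfoxide sulfur: it bears C2, a methyl group and O1, which is drawn doubly bonded to it, and the drawing marks S6 as a stereocentre. The methoxy group stands ortho to the chain, on the ring carbon next to the one that bears C9. The ring, the methoxy group and the methyl on sulfur are drawn the same on both sides.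

Five bonds change in this one step. H9-C9 breaks and H9-O1 forms, which puts H9 on the oxygen of the sulfinyl group. C2-S6 breaks, which separates the sulfur from the chain. C9-C2 rises to a double bond, and S6-O1 drops to a single bond. One molecule on the left gives two on the right. New in `[CH2:2]=[CH:9]c1ccccc1OC` is a vinyl group on the ring, ortho to the methoxy group. New in `C[S:6][OH:1]` is a sulfur that bears only its methyl and O1, joined by a single bond, with the former H9 on O1.

Counted from the reactant at its lowest located minimum; in this class one molecule passes through the saddle point; all at B3LYP-D3(BJ)/def2-SVP in the gas phase, the geometries and harmonic frequencies too. Vibrations keep half a quantum each even at absolute zero: the zero-point energy; its change on the way to the saddle point goes into the barrier. This reaction's barrier: 25.2 kcal/mol in electronic energy, 21.1 kcal/mol with zero-point energy; the correction is -4.1 kcal/mol. Four in five of 66 counted reactions of the class show a correction from -4.3 kcal/mol to -3.6 kcal/mol, median -4.0 kcal/mol. What to try on a further reaction of the class: take off 4.0 kcal/mol, allow a margin of 0.4 kcal/mol; at least four cases in five stayed inside that. Here: 25.2 kcal/mol less 4.0 kcal/mol leaves 21.2 kcal/mol, against 21.1 kcal/mol computed: 0.1 kcal/mol apart, inside the margin.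

How often such an estimate holds was counted on some computed cases of the class; for further cases it may hold less often.

On the same geometries the more reliable ωB97M-V/def2-TZVP gives this step an electronic barrier of 36.6 kcal/mol.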